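In `[CH:1]#[N+:8][NH-:9].CN(C)C(=O)[CH:3]=[CH2:6]>>CN(C)C(=O)[C@@H:3]1[CH:1]=[N:8][NH:9][CH2:6]1`, hydrogen is the sole substituent on the reacting carbon and terminal nitrogen of the first molecule, and the one group beyond hydrogen on the reacting atoms of the second is a dimethylamide group on C3. The step drawn here, read from left to right, is a 1,3-dipolar cycloaddition of a nitrile imine to an alkene.

The nitrile imine, `[CH:1]#[N+:8][NH-:9]`, is the chain C1, N8, N9. C1 at one end bears one hydrogen and is triple-bonded to N8. N8 in the middle carries a formal positive charge and no hydrogen. N9 at the other end bears one hydrogen and a formal negative charge. The alkene, `CN(C)C(=O)[CH:3]=[CH2:6]`, has its double bond between C3 and C6. C6 is a methylene end with two hydrogens. C3 bears one hydrogen and the carbonyl carbon of the amide, which places the carbonyl group directly next to a reacting atom. The amide nitrogen, with its two methyl groups, is bonded to that carbonyl carbon. The carbonyl oxygen and the amide nitrogen take no part in the bonds that change.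

Two new bonds form in the same step. C1-C3 joins the carbon end of the nitrile imine to the amide-bearing carbon of the alkene, and N9-C6 joins the nitrogen end to the methylene end. The triple bond C1-N8 drops to a double bond, and the double bond C3-C6 drops to a single bond. N8-N9 is drawn as a single bond on both sides of the arrow. No drawn bond breaks outright, and the product carries no formal charges.

The product, `CN(C)C(=O)[C@@H:3]1[CH:1]=[N:8][NH:9][CH2:6]1`, has a five-membered ring made up of C3, C1, N8, N9 and C6. In that ring C1 still bears its hydrogen and is double-bonded to N8, and N9 still bears its hydrogen. C6 is a ring methylene between N9 and C3. C3 is the ring carbon that bears the dimethylamide group and one hydrogen, and it is drawn with one defined configuration.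

A path was followed from the saddle point down to both ends. In the calculation the reacting atoms at the saddle point form a ring of five atoms, and the amide carbonyl group there is s-cis to the reacting double bond C3-C6.

Counted from the complex of the two partners, the energies are electronic, at B3LYP-D3(BJ)/def2-SVP in the gas phase; how far a bond has come is measured by the share made of its change in Wiberg bond order from end to end of the path. The barrier comes to 11.6 kcal/mol, the reaction energy to -52.1 kcal/mol. The saddle point has C1-C3 at 2.41 Å (bond order 0.23) and N9-C6 at 2.26 Å (bond order 0.28). On the mean the two forming bonds have come 26% of their way at the saddle point; the 273 steps of its class computed alike show a median of 23%, eight of ten between 19% and 26%: this step lies at the upper edge of that span. These steps split at their median reaction energy, -56.0 kcal/mol: the more downhill half has its saddle points at a median of 22%, the other half at 25%: in this class the bonds have come less far at the saddle points of the more downhill steps; this step is of the less downhill half. Its class beside two others computed alike, in the order of their median reaction energies; each gives that median and the median of how far the bonds have come at the saddle points: this step's own class, 273 steps: -56.0 kcal/mol, 23%; 90 steps of the kind a Wolff rearrangement: -23.2 kcal/mol, 40%; 508 steps of the kind a [1,5]-sigmatropic hydrogen shift: -3.4 kcal/mol, 49%. At the more reliable ωB97M-V/def2-TZVP the median reaction energy for the Wolff rearrangement would be about -33 kcal/mol in place of -23.2 kcal/mol.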